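Here is the step as drawn: `O=[C:2]=[CH:5]/[CH:1]=[CH:6]\[CH:9]=[CH:7]\OC(F)(F)F>>O=[C:2]1[CH:5]=[CH:1][CH:6]=[CH:9][C@H:7]1OC(F)(F)F`. I start at the two ends of the chain. C2 is the ketene carbon: it holds the oxygen by a double bond and C5 by a second double bond. C7 stands at the other end, carrying one hydrogen and the oxygen of the trifluoromethoxy group. C5 and C9 are the neighbours of these end atoms, and each bears one hydrogen. C1 and C6 lie between them. I count six carbons in the chain: C2, C5, C1, C6, C9, C7.

Now the product. It has a six-membered carbon ring. C2-C7 is the new bond, and nothing breaks. C2-C5, C1-C6 and C9-C7 each drop to a single bond. C5-C1 and C6-C9 each rise to a double bond. C2 keeps its oxygen as a ring carbonyl. C7 keeps its hydrogen and its trifluoromethoxy group as a ring carbon next to that carbonyl.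

As drawn, from left to right, this step is a six-electron ring closure of a dienylketene to a cyclohexa-2,4-dienone.

What does the barrier come to? How far does that number move when the level changes on the same geometries? And where does the step end?

The word barrier needs a definition before I quote one. What follows is electronic energy at ωB97M-V/def2-TZVP on geometries from B3LYP-D3(BJ)/def2-SVP in the gas phase wherever nothing else is named, with each barrier counted from the minimum at the reactant end of the path.

I commit to one number. This step has a barrier of 11.5 kcal/mol in electronic energy above the minimum at the reactant end of the path at ωB97M-V/def2-TZVP//B3LYP-D3(BJ)/def2-SVP in the gas phase.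

That is one quoted value for this saddle point. Now I keep the structures and change the level.

On the geometries optimised at B3LYP-D3(BJ)/def2-SVP, the saddle point's and those of the minima on both sides, the barrier in electronic energy above the minimum at the reactant end of the path in the gas phase comes to 7.3 kcal/mol at B3LYP-D3(BJ)/def2-SVP, 11.3 kcal/mol at M06-2X/6-311+G(d,p), 11.5 kcal/mol at ωB97X-D/6-311+G(d,p) and 11.5 kcal/mol at ωB97M-V/def2-TZVP.

Next I take the shifts against the level that made the geometries.

Set against B3LYP-D3(BJ)/def2-SVP, M06-2X/6-311+G(d,p)//B3LYP-D3(BJ)/def2-SVP raises the barrier, counted from the minimum at the reactant end of the path, by 4.0 kcal/mol, both in electronic energy in the gas phase.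

I put the second comparison beside it.

Set against B3LYP-D3(BJ)/def2-SVP, ωB97X-D/6-311+G(d,p)//B3LYP-D3(BJ)/def2-SVP raises the barrier, counted from the minimum at the reactant end of the path, by 4.2 kcal/mol, both in electronic energy in the gas phase.

I am done with the barrier. Now the end of the path.

The step has a -23.4 kcal/mol reaction energy in electronic energy between the minima at the two ends of the path at B3LYP-D3(BJ)/def2-SVP in the gas phase.

The ring closes with a -23.9 kcal/mol reaction energy in electronic energy between the minima at the two ends of the path at ωB97M-V/def2-TZVP//B3LYP-D3(BJ)/def2-SVP in the gas phase.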